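Two bonds have to be made in `C1C[N+:4]([O-:2])=[CH:5]C1.COC[C:1](C)=[S:8]>>COC[C@@:1]1(C)[O:2][N:4]2CCC[C@@H:5]2[S:8]1`: C5-S8 and O2-C1. None has to be cut outright, yet C5-N4 drops to a single bond and S8-C1 drops to a single bond. The step drawn here, read from left to right, is a 1,3-dipolar cycloaddition of a nitrone to a thiocarbonyl group. Partner A is `[O-:2][N+:4]1=[CH:5]CCC1`, which bears O2, N4 and C5, and partner B is `COC[C:1](C)=[S:8]`, which bears C1 and S8. The reacting ends carry different groups. C5 bears one hydrogen and is tied into the ring of partner A through N4, and O2 stands on that same nitrogen. C1 bears a methyl group and a methoxymethyl group, while S8 carries no substituent at all. Each new bond joins one end of partner A to one end of partner B: the oxygen to the thiocarbonyl carbon, the sulfur to the ring carbon.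

Several things are open. How long are the new bonds at the saddle point, and how far has each come? Where between reactant and product does that point lie? Does one partner give electrons to the other? What does it cost to bend each partner into shape, how high is the barrier, and where does the step end?

The transition state is exo, and the optimised structure has lengths of 2.51 Å for C5-S8 and 1.95 Å for O2-C1 at the transition state. The finished ring has C5-S8 at 1.88 Å at the product end of the path and O2-C1 at 1.46 Å. For the bonding picture, charges are IAO charges and bond orders are Wiberg bond orders in the IAO basis, at B3LYP-D3(BJ)/def2-SVP. The new bonds at the saddle point appear as C5-S8 with a bond order of 0.33 at the transition state and O2-C1 with a bond order of 0.42. Of the bonds present from the start, the same structure has C5-N4 with a bond order of 1.42, S8-C1 with a bond order of 1.40 and O2-N4 with a bond order of 1.18. As for progress, C5-S8 has made 35% of its change in bond order, and O2-C1 has made 45% of its change in bond order. The calculation also assigns a synchronicity of 0.87 at the transition state. Where, then, does the saddle point lie on the path? This is an early transition state.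

Now the flow of electrons. Among the frontier orbitals, the gap from the HOMO of partner A to the LUMO of partner B at B3LYP-D3(BJ)/def2-SVP, 3.7 eV, is smaller than the gap from the HOMO of partner B to the LUMO of partner A at B3LYP-D3(BJ)/def2-SVP, 5.5 eV. The oxygen O2 starts with a charge of -0.52 e on O2 at the reactant end of the path and then has a charge of -0.41 e on O2 at the transition state. The sulfur S8 starts with a charge of -0.13 e on S8 at the reactant end of the path and then has a charge of -0.24 e on S8 at the transition state.

The energies remain. The setting, unless another is named: electronic energy with zero-point energy, ωB97M-V/def2-TZVP//B3LYP-D3(BJ)/def2-SVP, the gas phase, with a barrier measured from the complex of the two partners. What does the bending of the partners cost? The electronic distortion energy of partner A at B3LYP-D3(BJ)/def2-SVP in the gas phase, 9.3 kcal/mol, and that of partner B, 9.5 kcal/mol, are about the same. Opposite this cost stands an electronic interaction energy of -28.2 kcal/mol between the two distorted partners at the transition state at B3LYP-D3(BJ)/def2-SVP in the gas phase. How high is the climb? The calculation arrives at a barrier that comes to 4.9 kcal/mol in electronic energy with zero-point energy above the complex of the two partners at ωB97M-V/def2-TZVP//B3LYP-D3(BJ)/def2-SVP in the gas phase. The step ends, in the calculation, with a reaction energy that comes to -17.2 kcal/mol in electronic energy with zero-point energy between the minima at the two ends of the path at ωB97M-V/def2-TZVP//B3LYP-D3(BJ)/def2-SVP in the gas phase.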